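Let us look at what is on the board. The first molecule is `CO[c:3]1o[cH:8][cH:6][cH:9]1`: a five-membered ring with one oxygen, a methoxy group on C3, and hydrogens on C8, C6 and C9. C3 and C8 both sit next to the ring oxygen. The second molecule is `COC(=O)C[CH:4]=[O:1]`: C4 carries a hydrogen and the doubly bonded O1, and on its other side a methylene leads to the ester group.

Two bonds must form between these molecules, with C3 and C8 as the sites on the ring and C4 and O1 as the sites on the carbonyl. That gives us a fork. In `CO[c:3]1o[cH:8][cH:6][cH:9]1.COC(=O)C[CH:4]=[O:1]>>COC(=O)C[C@@H:4]1[C@@H:8]2O[C@@:3](OC)([CH:9]=[CH:6]2)[O:1]1` C8 meets C4 and C3 meets O1: this is the exo meta path. In `CO[c:3]1o[cH:8][cH:6][cH:9]1.COC(=O)C[CH:4]=[O:1]>>COC(=O)C[C@H:4]1[C@@:3]2(OC)O[C@H:8]([CH:6]=[CH:9]2)[O:1]1` C3 meets C4 and C8 meets O1: this is the exo ortho path. The endo meta path makes the same bonds as the exo meta path and reaches `COC(=O)C[C@H:4]1[O:1][C@@:3]2(OC)[CH:9]=[CH:6][C@@H:8]1O2`. The endo ortho path makes the same bonds as the exo ortho path and reaches `COC(=O)C[C@H:4]1[O:1][C@H:8]2[CH:6]=[CH:9][C@:3]1(OC)O2`. In every path C6-C9 rises to a double bond, while C8-C6, C9-C3 and C4-O1 each drop to a single bond. At each transition state the reacting atoms form a ring of six atoms.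

The forecaster reasoned that the methoxy group on C3 would push electron density through the ring toward C8. It expected C8 to be the nucleophilic end of the ring and C4 to be the electrophilic end of the carbonyl. An oxygen arriving at C3 would meet a carbon already flanked by two oxygens, and that carbon should stabilise the developing charge. The ortho paths would bring the methoxy-bearing carbon onto C4 and the oxygen onto C8, which should have little to offer it. The forecaster expected that both meta paths would lie below both ortho paths. The forecaster thought that the saturated arm carrying the ester would earn no reward from the endo approach. It reasoned that the endo approach would carry a penalty that the exo approach would avoid. The forecaster expected that the barriers would rise from exo meta through endo meta and exo ortho to endo ortho.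

Unless something else is named, barriers are counted from the separated molecules and given in electronic energy, in the gas phase, at ωB97M-V/def2-TZVP//B3LYP-D3(BJ)/def2-SVP. Now the four barriers. The blind forecast that the barriers would rise in the order the exo meta path, the endo meta path, the exo ortho path and the endo ortho path does not hold: in rising order of the barrier in electronic energy above the separated molecules at ωB97M-V/def2-TZVP//B3LYP-D3(BJ)/def2-SVP in the gas phase: the endo meta path, 11.8 kcal/mol; the exo meta path, 13.1 kcal/mol; the endo ortho path, 21.2 kcal/mol; the exo ortho path, 23.6 kcal/mol.

Next we go to the transition states themselves. The charges are IAO charges and the bond orders are of Wiberg's kind, in the IAO basis, at B3LYP-D3(BJ)/def2-SVP. We write up C8-C4 at 1.84 Å and C3-O1 at 2.16 Å at the transition state of the exo meta path. At the transition state of the exo meta path, C8-C4 is further along than C3-O1. Beside it we put C8-C4 at 1.81 Å and C3-O1 at 2.16 Å at the transition state of the endo meta path. At the transition state of the endo meta path, C8-C4 is further along than C3-O1. For the ortho pair we have C3-C4 at 1.91 Å and C8-O1 at 2.04 Å at the transition state of the exo ortho path. C3-C4 is further along than C8-O1 at the transition state of the exo ortho path. The endo ortho structure has C3-C4 at 1.91 Å and C8-O1 at 1.99 Å at the transition state of the endo ortho path. C3-C4 is further along than C8-O1 at the transition state of the endo ortho path. The transition state is central in all four paths.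

Back to the two meta paths. The endo meta path is favoured over the exo meta path, of the paths computed. In the calculation, the barrier in electronic energy above the separated molecules at ωB97M-V/def2-TZVP//B3LYP-D3(BJ)/def2-SVP in the gas phase of the endo meta path lies 1.3 kcal/mol below that of the exo meta path.

We also keep a second set of barriers on the board. There is a barrier of 9.2 kcal/mol in electronic energy above the separated molecules at B3LYP-D3(BJ)/def2-SVP in the gas phase on the exo meta path. Beside it stands a barrier of 9.1 kcal/mol in electronic energy above the separated molecules at B3LYP-D3(BJ)/def2-SVP in the gas phase on the endo meta path. Then comes a barrier of 20.8 kcal/mol in electronic energy above the separated molecules at B3LYP-D3(BJ)/def2-SVP in the gas phase on the exo ortho path. Next we note a barrier of 17.7 kcal/mol in electronic energy above the separated molecules at B3LYP-D3(BJ)/def2-SVP in the gas phase on the endo ortho path.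

Now the reaction energies. In rising order of the reaction energy in electronic energy between the separate, relaxed molecules of the two sides at ωB97M-V/def2-TZVP//B3LYP-D3(BJ)/def2-SVP in the gas phase: the exo meta path, -8.9 kcal/mol, and the endo meta path, -8.5 kcal/mol, about the same; the exo ortho path, -4.5 kcal/mol; the endo ortho path, -3.3 kcal/mol.

What do the transition states carry on the carbonyl carbon? On the meta side we find a charge of 0.16 e on C4 at the transition state of the exo meta path and a charge of 0.15 e on C4 at the transition state of the endo meta path. On the ortho side we find a charge of 0.13 e on C4 at the transition state of the exo ortho path and a charge of 0.12 e on C4 at the transition state of the endo ortho path. Does the charge on C4 go along with the barrier here?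

Among the four paths, in every pair that differs in both, the lower barrier in electronic energy above the separated molecules at ωB97M-V/def2-TZVP//B3LYP-D3(BJ)/def2-SVP in the gas phase goes with the more positive charge on C4 at the transition state; in three further pairs the barrier differs though that charge does not.

The next atom to look at is O1. In rising order of the charge on O1 at the transition state: the endo meta path, -0.56 e, and the exo meta path, -0.55 e, about the same; the exo ortho path, -0.49 e, and the endo ortho path, -0.48 e, about the same. And does the charge on O1 go along with the barrier?

Among the four paths, in every pair that differs in both, the lower barrier in electronic energy above the separated molecules at ωB97M-V/def2-TZVP//B3LYP-D3(BJ)/def2-SVP in the gas phase goes with the more negative charge on O1 at the transition state; in two further pairs the barrier differs though that charge does not.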